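Two bonds are at stake in `C12C[C@H](CCC=2C(CCC1)=O)[N:8](CC)CCC.[Br:5][CH2:2]C=C>>C=C[CH2:2][N@@+:8](CC)(CCC)[C@H]1CCC2=C(CCCC2=O)C1.[Br-:5]`: N8-C2 forms and C2-Br5 breaks. Read the left side with me. N8 carries a propyl group, an ethyl group and a ring carbon of the bicyclic ketone, and C2 is the methylene carbon between the vinyl group and Br5. On the right, N8 bears four carbon groups and a formal positive charge, and Br5 stands alone as bromide. As drawn, the step is a displacement of halide from an alkyl halide by a tertiary amine.

Now, what do you want to know? How large is the barrier? In which kind of energy do you quote it? From which zero do you count it? Keep in mind that you are looking at one saddle point throughout, and each number below belongs to it.

For the numbers, the measure is gas-phase electronic energy, from the isolated molecules, save where noted. The geometries and energies were computed with OrbMol v2 (a neural network potential). How high is the step, then? You find a 22.3 kcal/mol barrier above the separate molecules, in electronic energy. The path started from one initial conformer.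

Now leave the bare electronic energy and go to free energy. What becomes of the soft vibrations? In the treatment of low modes after Grimme, each vibration's entropy lies between that of a harmonic oscillator and that of a free rotor, the softer the vibration the closer to the rotor, while zero-point energy and enthalpy stay harmonic. The barrier from the separate molecules goes up by 15.4 kcal/mol once free energy (1 atm, 298 K, Grimme's treatment of low modes) takes the place of electronic energy. You now quote a 37.7 kcal/mol barrier above the isolated molecules, in free energy.

And the zero? Two molecules give you two choices: the molecules apart, or the two partners lying in contact at their own minimum. The electronic barrier is 4.8 kcal/mol higher from the complex of both partners than from the isolated molecules. The same saddle point carries a 27.1 kcal/mol barrier above the complex of both partners, in electronic energy. It also carries a 30.4 kcal/mol barrier above the partners' complex, in free energy. The potential imitates ωB97M-V with def2-TZVPD.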